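`C1CCC([C:5]([O:4][CH2:3][CH:6]=[CH2:2])=[CH2:7])C1`

Notes to self on the allyl vinyl ether rearrangement. The ring of atoms in which the bonds change runs C7, C5, O4, C3, C6, C2, and at the saddle point these reacting atoms form a ring of six atoms, boat. The starting ether is `C1CCC([C:5]([O:4][CH2:3][CH:6]=[CH2:2])=[CH2:7])C1` and the ketone that comes out is `C1CCC([C:5](=[O:4])[CH2:7][CH2:2][CH:6]=[CH2:3])C1`; the whole step reads `C1CCC([C:5]([O:4][CH2:3][CH:6]=[CH2:2])=[CH2:7])C1>>C1CCC([C:5](=[O:4])[CH2:7][CH2:2][CH:6]=[CH2:3])C1`.

Reading the drawn structures: C7 and C2 are the two methylene ends, and C7-C2 forms. O4-C3 breaks. C5-O4 rises to a double bond, which gives the carbonyl group. C3-C6 rises to a double bond. C7-C5 drops to a single bond and C6-C2 drops to a single bond. One bond forms, one breaks, four change order. The cyclopentyl ring hangs on C5 and is drawn the same on both sides.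

The saddle point and the minima on both sides were optimised at B3LYP-D3(BJ)/def2-SVP in the gas phase; every other level named below is a single point on those structures. Convention for everything that comes next: energies are given in electronic energy at B3LYP-D3(BJ)/def2-SVP in the gas phase, unless something else is named, and a barrier is counted from the reactant at its lowest located minimum.

Questions to keep in mind. What does each of the other levels do to the barrier of this step, in which direction and by how much? How high is the barrier at each of them? What does the reaction energy come to at each?

Shifts, starting with the other basis set under the same functional name: in electronic energy in the gas phase, the change from B3LYP-D3(BJ)/def2-SVP to B3LYP-D3(BJ)/6-31G(d)//B3LYP-D3(BJ)/def2-SVP lowers the barrier, counted from the reactant at its lowest located minimum, by 1.6 kcal/mol. For the next level, in electronic energy in the gas phase, the change from B3LYP-D3(BJ)/def2-SVP to M06-2X/def2-TZVP//B3LYP-D3(BJ)/def2-SVP raises the barrier, counted from the reactant at its lowest located minimum, by 7.3 kcal/mol. For the remaining one, in electronic energy in the gas phase, the change from B3LYP-D3(BJ)/def2-SVP to ωB97X-D/def2-SVP//B3LYP-D3(BJ)/def2-SVP raises the barrier, counted from the reactant at its lowest located minimum, by 6.9 kcal/mol.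

Now the barriers themselves, same order of levels: the barrier in electronic energy above the reactant at its lowest located minimum in the gas phase, always with the saddle point and the minima on both sides as optimised at B3LYP-D3(BJ)/def2-SVP, comes to 30.5 kcal/mol at B3LYP-D3(BJ)/def2-SVP, 28.9 kcal/mol at B3LYP-D3(BJ)/6-31G(d), 37.8 kcal/mol at M06-2X/def2-TZVP and 37.4 kcal/mol at ωB97X-D/def2-SVP.

Reaction energies, kept apart from the barriers. At the geometry's own level the computed result is a reaction energy in electronic energy between the separate, relaxed molecules of the two sides at B3LYP-D3(BJ)/def2-SVP in the gas phase that comes to -21.2 kcal/mol. With the other basis set there is a reaction energy in electronic energy between the separate, relaxed molecules of the two sides at B3LYP-D3(BJ)/6-31G(d)//B3LYP-D3(BJ)/def2-SVP in the gas phase that comes to -21.9 kcal/mol. The third entry is a reaction energy in electronic energy between the separate, relaxed molecules of the two sides at M06-2X/def2-TZVP//B3LYP-D3(BJ)/def2-SVP in the gas phase that comes to -19.3 kcal/mol. The fourth entry is a reaction energy in electronic energy between the separate, relaxed molecules of the two sides at ωB97X-D/def2-SVP//B3LYP-D3(BJ)/def2-SVP in the gas phase that comes to -23.1 kcal/mol.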